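Seeing `C1c2cc(/[CH:10]=[N:2]/c3ccc(cc3)F)ccc2O[C@@H]1C(O)(C)C.[N:7]1([C:5]2CCOC[CH:6]=2)[C@@H](CCC1)[C:1]([OH:11])=O>>[NH:2](c1ccc(F)cc1)[C@H:10](c1ccc2c(C[C@H](O2)C(C)(O)C)c1)[C@@H:6]1/[C:5](=[N+:7]2\[C@H]([C:1](=O)[O-:11])CCC2)CCOC1`, the forecaster pictured C6 attacking C10 and the acid on the pyrrolidine ring handing H11 to N2 in one cyclic event. The change drawn is an addition of a proline enamine to an imine.

On the reactant side, the substrate has a double bond between C10 and N2, with a fluorophenyl group on N2 and a benzene ring on C10. In the pyranone proline enamine, N7 is attached to C5, and C5 and C6 share a double bond. The carboxylic acid group holds C1 and O11, carries H11 on O11, and stands on the ring carbon next to N7. Between the two sides, C10-C6 forms, N2-H11 forms and H11-O11 breaks. C5-C6 falls to a single bond, N7-C5 turns into a double bond and C10-N2 falls to a single bond. The product is drawn with a positive charge on N7 and a negative charge on O11.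

The forecaster reasoned that the weak contact from the acid proton to N2 should give substantial stabilisation. The forecaster expected the electronic energy of the transition state to lie only modestly above the separated partners. It reasoned that joining two molecules should carry an entropy penalty in free energy. The forecaster concluded that the free energy barrier should come mainly from that penalty. For the proton, the forecaster judged N2 to be more basic than the carboxylate oxygen. It reasoned that N2 should become strongly basic as the new carbon-carbon bond formed. It expected H11 to sit slightly past the midpoint between O11 and N2. The forecaster pictured a short, strong contact there. It expected a stretched H11-O11 and an N2-H11 that would be a little shorter.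

Barriers start from the separated molecules, in gas-phase free energy (298 K and 1 atm, Grimme's treatment of low modes). The geometries and energies stem from the neural network potential OrbMol v2.

For this step the computation gives a 19.5 kcal/mol barrier. The blind guess of 20.0 kcal/mol for the barrier proved 0.5 kcal/mol too high. The balance of the whole step is a reaction energy of 8.7 kcal/mol, between the isolated, relaxed molecules of both sides. The path was followed from one initial conformer.

Now the geometry of the saddle point. Wiberg bond orders were taken from GFN2-xTB. The new carbon-carbon bond shows C10-C6 measuring 2.19 Å at the saddle and a bond order of 0.34 for C10-C6. Next comes a C10-C6 distance of 1.59 Å at the end of the path. The enamine unit and the imine carry a bond order of 1.38 for C5-C6 at the transition state, a bond order of 1.37 for N7-C5 and a bond order of 1.33 for C10-N2. The carboxyl group carries a bond order of 1.42 for O11-C1.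

The next question is the proton. On the nitrogen side, the computed structure has N2-H11 at 1.04 Å in the transition structure. The forecast of 1.24 Å for N2-H11 lay 0.20 Å too long. The same bond shows a bond order of 0.80 for N2-H11, and the product has N2-H11 measuring 1.02 Å at the path's product end. On the oxygen side, the reactant has an H11-O11 length of 0.98 Å at the start of the path. The saddle point carries a bond order of 0.09 for H11-O11 at the saddle point and an H11-O11 distance of 1.65 Å in the transition state. The guess of 1.28 Å for H11-O11 proved 0.37 Å too short. The potential approximates ωB97M-V with def2-TZVPD. A shift fitted to DFT on steps of this kind lowered the energy of the saddle point by three tenths of a kcal/mol.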